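Can you take me through this step, from the drawn structures to what its reaction energy comes to?

Gladly; start with the groups on and next to the reacting atoms, as drawn in `COC(=O)[N-:5][N+:2](C)=[CH2:9].C[C:7]#[C:4]CO>>COC(=O)[N:5]1[N:2](C)[CH2:9][C:7](C)=[C:4]1CO`. The step drawn here, read from left to right, is a 1,3-dipolar cycloaddition of an azomethine imine to an alkyne.

The left-hand side holds two molecules. The azomethine imine `[CH2:9]=[N+:2](C)[N-:5]C(=O)OC` is a chain of three reacting atoms, C9, N2 and N5. C9 is a methylene carbon, double-bonded to N2. N2 bears a methyl group and the formal positive charge. N5, at the other end of the chain, bears the formal negative charge and a methyl ester group, attached through its carbonyl carbon. The alkyne `C[C:7]#[C:4]CO` has its triple bond between C7 and C4: C7 bears a methyl group, and C4 a hydroxymethyl group.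

The right-hand side holds one molecule, `COC(=O)[N:5]1[C:4](CO)=[C:7](C)[CH2:9][N:2]1C`, with a five-membered ring. Its ring atoms, in order, are N5, N2, C9, C7 and C4. Each end of the three-atom chain takes one end of the alkyne: C9-C7 forms, and N5-C4 forms. No pair of atoms loses its bond altogether. C9-N2 drops to a single bond, and C7-C4, triple in the alkyne, is a double bond in the product. The formal charges on N2 and N5 are absent from the product.

Geometries, harmonic frequencies and energies are all computed at B3LYP-D3(BJ)/def2-SVP in the gas phase; in this class two molecules become one; for both reaction energies the reactant side's energy is taken off the product side's: a difference between the separate, relaxed molecules of the two sides. A correction of +4.7 kcal/mol leads from this step's reaction energy of -68.6 kcal/mol in electronic energy to -63.9 kcal/mol with zero-point energy. Every vibration keeps some energy even at absolute zero, its zero-point energy; where two molecules join, part of their translation and rotation turns into new vibrations, which add to the product side's zero-point energy. For the 22,029 computed steps of whatever class in which two molecules become one, the largest with 28 non-hydrogen atoms, the corrections centre on a median of +4.5 kcal/mol, with four in five between +3.4 kcal/mol and +5.6 kcal/mol; so a step of no known class is estimated by its electronic reaction energy plus 4.5 kcal/mol, with 1.1 kcal/mol as the margin. That margin comes from the classes counted, most of them cycloadditions, and holds less often outside them. Counting this class alone, 137 steps give a median correction of +4.4 kcal/mol, four in five between +4.0 kcal/mol and +4.7 kcal/mol; this step lies at the upper end of that range. On a further step of the class the estimate of the reaction energy with zero-point energy is its electronic reaction energy plus 4.4 kcal/mol, give or take 0.4 kcal/mol, that range's farthest reach from its median; both margins are on the correction between the two kinds of energy, neither on the level's own error. The coarser rule, worked on this step, gives -64.1 kcal/mol where the calculation has -63.9 kcal/mol: 0.2 kcal/mol apart, inside the coarser rule's margin of 1.1 kcal/mol. With the class's median instead, -68.6 kcal/mol plus 4.4 kcal/mol makes -64.2 kcal/mol, 0.3 kcal/mol away from the computed -63.9 kcal/mol, inside the class's margin of 0.4 kcal/mol; on this step the rule by the count of molecules is the closer of the two.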